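`C[C:8]1=[N:6][C:1](=O)[N:2](C)C1`

Two bonds are exchanged in this rearrangement: N2-C8 forms and N2-C1 breaks. In the reactant `C[C:8]1=[N:6][C:1](=O)[N:2](C)C1`, a five-membered ring holds the carbonyl carbon C1 between the two nitrogen atoms N2 and N6, and N6 is doubly bonded to the methyl-bearing carbon C8. N2 carries a methyl group and is linked to C8 through a ring methylene group. In the product `C[C:8]1([N:6]=[C:1]=O)C[N:2]1C`, N2 has left C1 and is attached to C8, so a three-membered ring of N2, C8 and the methylene carbon has closed. As drawn, C8-N6 drops to a single bond and C1-N6 rises to a double bond, which leaves an isocyanate group hanging from C8. At the saddle point the reacting atoms N2, C1, N6 and C8 form a ring of four atoms.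

The saddle point and the minima on both sides of it were optimised at B3LYP-D3(BJ)/def2-SVP in the gas phase; every other level discussed below is a single point on those structures. Two questions are then open. How high is the climb to this four-atom ring, and what does the isocyanate cost against the five-membered ring? And how much do these two numbers move when the level is changed while the structures are kept?

A convention comes ahead of the energies: unless something else is named, an energy here is an electronic energy at B3LYP-D3(BJ)/def2-SVP in the gas phase, and a barrier is counted from the minimum at the reactant end of the path. For the climb the calculation gives a 67.3 kcal/mol barrier in electronic energy above the minimum at the reactant end of the path at B3LYP-D3(BJ)/def2-SVP in the gas phase. Across the whole step it gives a 33.5 kcal/mol reaction energy in electronic energy between the minima at the two ends of the path at B3LYP-D3(BJ)/def2-SVP in the gas phase.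

The second level in the series differs from the geometry's own in both its name and its basis set. Here the calculation gives a 65.8 kcal/mol barrier in electronic energy above the minimum at the reactant end of the path at M06-2X/def2-TZVP//B3LYP-D3(BJ)/def2-SVP in the gas phase. As for the shift, set against B3LYP-D3(BJ)/def2-SVP, M06-2X/def2-TZVP//B3LYP-D3(BJ)/def2-SVP lowers the barrier, counted from the minimum at the reactant end of the path, by 1.6 kcal/mol, both in electronic energy in the gas phase. The same single points yield a 30.3 kcal/mol reaction energy in electronic energy between the minima at the two ends of the path at M06-2X/def2-TZVP//B3LYP-D3(BJ)/def2-SVP in the gas phase.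

The third level keeps the basis set of the second. The calculation gives a 65.8 kcal/mol barrier in electronic energy above the minimum at the reactant end of the path at ωB97M-V/def2-TZVP//B3LYP-D3(BJ)/def2-SVP in the gas phase, and for the step as a whole a 33.7 kcal/mol reaction energy in electronic energy between the minima at the two ends of the path at ωB97M-V/def2-TZVP//B3LYP-D3(BJ)/def2-SVP in the gas phase. For the barrier of this one saddle point, set against B3LYP-D3(BJ)/def2-SVP, ωB97M-V/def2-TZVP//B3LYP-D3(BJ)/def2-SVP lowers the barrier, counted from the minimum at the reactant end of the path, by 1.5 kcal/mol, both in electronic energy in the gas phase.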